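Both paths start from the same pair of molecules, `[CH:3]#[N+:6][S-:7]` and `COC[C:5](c1ncco1)=[O:9]`. The molecule `[CH:3]#[N+:6][S-:7]` is a chain of three heavy atoms: C3 carries one hydrogen and a triple bond to N6, N6 bears a formal positive charge, and S7 at the other end bears a formal negative charge. In `COC[C:5](=[O:9])c1ncco1`, C5 is double-bonded to O9 and carries two groups, a methoxymethyl group and a five-membered ring with one nitrogen and one oxygen in it.

Whichever way the two molecules add, two bonds form and the product holds a new five-membered ring. In both products C5-O9 drops to a single bond, and C3-N6, a triple bond as drawn in the chain, appears as a double bond.

The fork lies in which end of the chain meets which end of the carbonyl group. One pairing is the carbon to dipole carbon path, in which C3-C5 forms and S7-O9 forms: `[CH:3]#[N+:6][S-:7].COC[C:5](c1ncco1)=[O:9]>>COC[C@:5]1(c2ncco2)[CH:3]=[N:6][S:7][O:9]1`. The carbon to dipole carbon path: this way round is one of two ways in which these two partners could add; calculation alone does not settle which way such partners take in an experiment. The other pairing is the carbon to dipole sulfur path, in which C3-O9 forms and S7-C5 forms: `[CH:3]#[N+:6][S-:7].COC[C:5](c1ncco1)=[O:9]>>COC[C@:5]1(c2ncco2)[S:7][N:6]=[CH:3][O:9]1`. In the ring of this product, O9 stands between C3 and C5, and S7 is joined to C5.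

Two things are open. By bond order is meant the Wiberg bond order in the IAO basis, at B3LYP-D3(BJ)/def2-SVP. How far have the forming bonds come at each transition state? And how high is the barrier on each path?

Take the bonds on the carbon to dipole carbon path. Here one new bond joins two carbons, and the other joins sulfur to oxygen. C3-C5 stands at 46% of its change in bond order at the transition state of the carbon to dipole carbon path, and S7-O9 stands at 33% of its change in bond order.

On the carbon to dipole sulfur path the pairing is crossed: one new bond joins carbon to oxygen, and the other joins sulfur to carbon. C3-O9 stands at 28% of its change in bond order at the transition state of the carbon to dipole sulfur path, and S7-C5 stands at 30% of its change in bond order.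

Now the heights, counted for both paths from the same pair of molecules. The level here is ωB97M-V/def2-TZVP//B3LYP-D3(BJ)/def2-SVP in the gas phase and the kind of energy electronic energy, save where another is named; a barrier is measured from the separated molecules. In the calculation, going from the carbon to dipole sulfur path to the carbon to dipole carbon path raises the barrier in electronic energy above the separated molecules at ωB97M-V/def2-TZVP//B3LYP-D3(BJ)/def2-SVP in the gas phase by 9.4 kcal/mol, from 6.5 kcal/mol to 15.9 kcal/mol. The carbon to dipole sulfur path is favoured over the carbon to dipole carbon path, of the paths computed.

What sets the two transition states apart? One question is where each stands along its own path. The transition state is early in both paths.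

Another question is how evenly the two forming bonds move on each path. The synchronicity at the transition state of the carbon to dipole sulfur path, 0.96, is larger than that at the transition state of the carbon to dipole carbon path, 0.83.

What of the far side of each path, the two different rings? Comparing the two sides of each reaction, the calculation has the reaction energy in electronic energy between the separate, relaxed molecules of the two sides at ωB97M-V/def2-TZVP//B3LYP-D3(BJ)/def2-SVP in the gas phase on the carbon to dipole carbon path, -26.3 kcal/mol, is higher than that on the carbon to dipole sulfur path, -40.3 kcal/mol.

A second pair of barriers comes from the geometry optimisation itself, and the reader can set it beside the pair above: the barrier in electronic energy above the separated molecules at B3LYP-D3(BJ)/def2-SVP in the gas phase on the carbon to dipole carbon path, 11.4 kcal/mol, is higher than that on the carbon to dipole sulfur path, 2.9 kcal/mol.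

Back to the forming bonds, this time with each pair taken as a whole. The mean share of their change in bond order that the two forming bonds have made at the transition state of the carbon to dipole sulfur path, 29%, is smaller than that at the transition state of the carbon to dipole carbon path, 39%. Does the barrier go with that mean share?

In this pair the lower barrier in electronic energy above the separated molecules at ωB97M-V/def2-TZVP//B3LYP-D3(BJ)/def2-SVP in the gas phase goes with the smaller mean share of their change in bond order that the two forming bonds have made at the transition state.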